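Start with the drawing, `C[N:1]=[N+:2]=[N-:9].C[C:5](C)=[CH2:7]>>C[N:1]1[N:2]=[N:9][C:5](C)(C)[CH2:7]1`, and look at what sits on the reacting atoms: methyl groups, three of them, and nothing else. One methyl group sits on N1 of the azide `C[N:1]=[N+:2]=[N-:9]`, while N2 and N9 carry no group at all. Two methyl groups sit on C5 of the alkene `[CH2:7]=[C:5](C)C`, and its neighbour C7 is a methylene end with two hydrogens. The azide is methyl azide, a chain of three nitrogens hung on one methyl carbon. It is drawn with a formal plus charge on N2 and a formal minus charge on N9. The alkene is isobutene, and the double bond C7-C5 is its only reactive spot. As drawn, from left to right, this step is a 1,3-dipolar cycloaddition of an azide to an alkene.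

Now I follow the atoms across the arrow. Two bonds form, N1-C7 and N9-C5. The pairing is easy to read: the nitrogen carrying the methyl group goes to the methylene end, and the nitrogen at the open tip of the azide goes to the carbon carrying two methyl groups. N1-N2 drops to a single bond. C7-C5 drops to a single bond. N2-N9 is drawn as a double bond on both sides of the arrow. The formal charges on N2 and N9 are gone from the drawn product. Nothing is drawn as breaking away: every atom of both molecules is still there on the right, and no hydrogen changes its place.

The product `C[N:1]1[CH2:7][C:5](C)(C)[N:9]=[N:2]1` is a five-membered ring built from N1, N2, N9, C5 and C7, three nitrogens and two carbons. Its three methyl groups stay where they were, one on N1 and two on C5. That makes C5 a carbon with four non-hydrogen neighbours: two methyl carbons, C7 and N9. C7 now carries N1, C5 and its two hydrogens.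

At the saddle point the reacting atoms form a ring of five atoms. So both new bonds belong to a single step, and the question for a chemist is simple. How far have N1-C7 and N9-C5 come when the top of the climb is reached, and where does this step stand among its kind?

How far a bond has come means the share that it has made of its change in Wiberg bond order between the path's two ends; energies are electronic, at B3LYP-D3(BJ)/def2-SVP, in the gas phase, counted from the complex of the two partners. This step's barrier is 20.7 kcal/mol and its reaction energy -24.0 kcal/mol. At the saddle point N1-C7 measures 2.16 Å (bond order 0.33) and N9-C5 measures 2.18 Å (bond order 0.33). 34%: so far, on the mean, the two forming bonds have come at the saddle point; over 434 steps of the class, computed alike, the median is 35%, and the middle eight tenths run from 26% to 39%: this step lies inside that span. Halved at the median of their reaction energies, -21.0 kcal/mol, these steps show a median of 34% at the saddle points of the more downhill half and of 37% in the other half: in this class the bonds have come less far at the saddle points of the more downhill steps; this step is of the more downhill half. Its class beside two others computed alike, in the order of their median reaction energies; each gives that median and the median of how far the bonds have come at the saddle points: a 1,3-dipolar cycloaddition of an azimine to an alkyne, 158 steps: -51.5 kcal/mol, 30%; this step's class, 434 steps: -21.0 kcal/mol, 35%; a Cope rearrangement, 509 steps: -2.0 kcal/mol, 49%. Within 9 points of the median of this step's class: there lie eight of ten or more of its steps, and so much a next step of the class has to allow for; less far the more downhill that next step is.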